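Exam question: for the step `C[S@:9](=[O:3])[C:4]1([CH:1]2CCC2)CCC1>>C[S:9][OH:3].C1C[C:4](=[C:1]2CCC2)C1`, state which bonds change, where the transition state lies, how high the barrier is and whether the bonds change together.

The reactant `C[S@:9](=[O:3])[C:4]1([CH:1]2CCC2)CCC1` holds two four-membered rings joined by a single bond. One ring carbon of that link, C4, also bears the sulfur S9, and S9 carries a methyl group and the oxygen O3. The other ring carbon of the link, C1, stands next to C4 and bears the hydrogen H1. Read along the chain, the atoms run O3, S9, C4, C1, H1. On the product side stand `C[S:9][OH:3]`, with the former H1 on O3, and the alkene `C1C[C:4](=[C:1]2CCC2)C1`, in which C1 and C4 link the two rings by a double bond. As drawn, one bond forms and two break: H1-O3 forms, H1-C1 breaks and C4-S9 breaks. C1-C4 rises to a double bond, and S9-O3 drops to a single bond.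

The step drawn here, read from left to right, is a sulfoxide syn elimination.

Energies and bond orders come next. The setting, unless another is named: electronic energy, B3LYP-D3(BJ)/def2-SVP, the gas phase, with a barrier measured from the minimum at the reactant end of the path. Bond orders are Wiberg bond orders in the IAO basis.

Watch H1 with C1 and O3, and C4 with S9. In the calculation, at 1% of the stretch of the path in which the bonds change, the electronic energy at B3LYP-D3(BJ)/def2-SVP in the gas phase is 7.1 kcal/mol above the minimum at the reactant end of the path, with H1-O3 at 1.96 Å (bond order 0.05), H1-C1 at 1.10 Å (0.87), C4-S9 at 1.95 Å (0.77).

Where does the transition state lie? The transition state comes at 67% of the stretch of the path in which the bonds change.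

Is it early, central or late? Early or late is judged here by the bond orders: on average the three forming and breaking bonds have come 51% of their way at the transition state (early under 40%, late over 60%), which makes it central; the place on the way, in per cent of the stretch, is a second measure.

How high is the barrier? The calculation finds a barrier that comes to 24.4 kcal/mol above the minimum at the reactant end of the path, in electronic energy at B3LYP-D3(BJ)/def2-SVP in the gas phase. Beside it stands a barrier that comes to 38.5 kcal/mol above the minimum at the reactant end of the path, in electronic energy at ωB97M-V/def2-TZVP//B3LYP-D3(BJ)/def2-SVP in the gas phase.

Do H1-C1 and H1-O3 change together or one after the other? Along the path H1-C1 and H1-O3 change together.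

Which of H1-C1 and H1-O3 has come further at the transition state? H1-C1 and H1-O3 are about equally far along at the transition state. The path has a single stage.

And where does C4-S9 reach the middle of its change? C4-S9 reaches half of its change at 63% of the stretch of the path in which the bonds change.

Then return to H1-O3, H1-C1 and C4-S9, the three bonds drawn as forming or breaking. At 98% of the stretch of the path in which the bonds change, the electronic energy at B3LYP-D3(BJ)/def2-SVP in the gas phase is 10.4 kcal/mol above the minimum at the reactant end of the path, with H1-O3 at 0.99 Å (bond order 0.78), H1-C1 at 1.84 Å (0.08), C4-S9 at 2.81 Å (0.06). The path goes on beyond the point at 98% of that stretch: the energy there is still 8.4 kcal/mol above the minimum at the product end of the path. The step comes with a 2.0 kcal/mol reaction energy between the minima at the two ends of the path, in electronic energy at B3LYP-D3(BJ)/def2-SVP in the gas phase. A basis as small as def2-SVP describes oxidised sulfur poorly. This step's reaction energy is better taken from ωB97M-V/def2-TZVP, which on the same geometries gives +13.0 kcal/mol.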